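I begin with what the forecaster could see: the two reactants, the two products, and the list of bonds that change. It saw no energy, no length, no bond order. I put myself in the same place and read the drawing.

The reactants are `C[CH3:5]` and `[H]/N=[C:8](/C)[O:3]C`. The products are `C[OH:3]` and `[H]/N=[C:8](/C)[CH2:5]C`. I go through the bonds one by one. C5 carries H5 in the reactant. In the product the former H5 sits on O3. C5-H5 breaks, and O3-H5 forms. C8 carries O3 in the reactant. In the product C8 carries C5. C8-O3 breaks, and C8-C5 forms. Two bonds break and two bonds form. The reacting atoms are C5, H5, O3 and C8, and at the transition state they make a ring of four atoms. The double bond between C8 and its nitrogen is drawn the same on both sides. I leave it alone.

Now the forecaster's reasoning, step by step. The forecaster reasoned that the ethane carbon has no neighbouring group to steady a partial charge, so that giving up its hydrogen should be costly. It thought the nitrogen lone pair could push electrons toward the oxygen as the carbon-oxygen bond lengthens, which should help the oxygen take the hydrogen. It reasoned that the imidate carbon would have to accept the incoming carbon from a poorly aligned direction. The forecaster judged that overlap in such a tight ring would be poor, so the barrier should be very high. For the position, the forecaster argued that the bonds traded should roughly balance in energy and that the ring would have to be tight for all four contacts, so the transition state should be central. For the lengths, it expected the carbon-oxygen bond to be stretched beyond a normal single bond without being severed. It expected the hydrogen to be shared fairly evenly between carbon and oxygen, with the new bond to oxygen correspondingly long.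

That is the forecast. I turn to the calculation.

The energies are electronic energies at B3LYP-D3/TZVP in the gas phase, each side as the set optimised it, each molecule on its own: the energies and the saddle point come from the RGD1 data set, which assigned the saddle point to this reaction with a trained classifier and reports no path followed from it at a DFT level. Ours are the bond orders (Wiberg, IAO basis) and the IAO charges, at B3LYP-D3(BJ)/def2-SVP on the set's geometries.

I take the breaking bond at C8 as my opening question on geometry. The optimised saddle point has a C8-O3 distance of 2.00 Å at the transition state. On this stretch, the forecast of 1.95 Å for C8-O3 came out 0.05 Å too short, which counts as a hit.

Next, the hydrogen. On the oxygen side I read an O3-H5 distance of 1.29 Å. The forecast of 1.30 Å for O3-H5 came out 0.01 Å too long, which counts as a hit. On the carbon side the same hydrogen shows a C5-H5 distance of 1.35 Å. The fourth edge of the ring closes with a C8-C5 distance of 2.17 Å.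

How much bonding is in each edge? For the two new bonds, the bond order of C8-C5 at the transition state, 0.31, and that of O3-H5, 0.34, are about the same. For the two old bonds, the bond order of C5-H5 at the transition state, 0.41, is larger than that of C8-O3, 0.33.

How far has each bond come between the reactant picture and the product picture? I note the breaking pair: C8-O3 has made 68% of its change in bond order at the transition state, and C5-H5 has made 57% of its change in bond order. I note the forming pair: O3-H5 has made 39% of its change in bond order, and C8-C5 has made 31% of its change in bond order. Around C8 itself, at the transition state, C8-C5 is less advanced than C8-O3. Around C5, at the transition state, C5-H5 is further along than C8-C5. Around O3, at the transition state, O3-H5 is less advanced than C8-O3. Over the whole ring, on average the four forming and breaking bonds stand at 49% of their change in bond order at the transition state. Where does that put the saddle point? The blind forecast that the transition state would be central holds: the transition state is central.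

The energies remain. I take the balance of the two sides, and the calculation returns a 7.7 kcal/mol reaction energy. For the way back there is a 74.9 kcal/mol reverse barrier above the separate products. In the forward direction the step has a barrier above the separate reactants that comes to 82.5 kcal/mol. As to that height, the blind forecast of 75.0 kcal/mol for the barrier came out 7.5 kcal/mol too low.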